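Notes on one saddle point, and on how many numbers get called its barrier. The step: `c1ccc(-[c:7]2o[cH:1][cH:8][cH:5]2)cc1.FC[CH:3]=[O:9]>>FC[C@@H:3]1[C@:7]2(c3ccccc3)O[C@@H:1]([CH:8]=[CH:5]2)[O:9]1`. Bonds to make: C7-C3 and C1-O9. No bond has to break outright. C3-O9 drops to a single bond. In the five-membered ring, C7-C5 and C8-C1 drop to single bonds, and C5-C8 rises to a double bond.

Putting the labels back onto the molecules: C7 is the ring carbon carrying the phenyl group, C1 is the ring carbon on the opposite side of the ring oxygen, and C3 is the aldehyde carbon, carrying the fluoromethyl group. So the phenyl-bearing carbon bonds to the aldehyde carbon, and the unsubstituted carbon next to the ring oxygen bonds to the aldehyde oxygen. The ring oxygen stays bonded to both C7 and C1, and ends up as a bridge across the new six-membered ring C7, C3, O9, C1, C8, C5. At the transition state the reacting atoms form a ring of six atoms, and the shape is exo.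

As drawn, from left to right, this step is a hetero-Diels-Alder reaction of a diene with a heterodienophile.

The open questions are all about what number to attach to this one saddle point. How high does it stand above the two separated molecules? How far does that figure move when the same geometries go to other functionals? What does a continuum solvent do to it? And where does the step end, relative to where it started?

Convention for these notes: unless the sentence names something else, read every energy as electronic energy at ωB97M-V/def2-TZVP on geometries from B3LYP-D3(BJ)/def2-SVP in the gas phase and every barrier as measured from the separated molecules. For this saddle point the calculation finds a barrier that comes to 23.3 kcal/mol in electronic energy above the separated molecules at ωB97M-V/def2-TZVP//B3LYP-D3(BJ)/def2-SVP in the gas phase.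

Now the functionals. Keeping the structures of the saddle point and of the minima on both sides as B3LYP-D3(BJ)/def2-SVP gave them, the barrier in electronic energy above the separated molecules in the gas phase is 22.3 kcal/mol at B3LYP-D3(BJ)/def2-SVP, 24.7 kcal/mol at M06-2X/def2-TZVP, 27.1 kcal/mol at ωB97X-D/def2-TZVP and 23.3 kcal/mol at ωB97M-V/def2-TZVP. Two of these are worth writing down as shifts against the method that made the geometries. Taking that method as the reference, from B3LYP-D3(BJ)/def2-SVP to M06-2X/def2-TZVP//B3LYP-D3(BJ)/def2-SVP the barrier, counted from the separated molecules, rises by 2.4 kcal/mol; both barriers are in electronic energy in the gas phase. On the same reference, from B3LYP-D3(BJ)/def2-SVP to ωB97X-D/def2-TZVP//B3LYP-D3(BJ)/def2-SVP the barrier, counted from the separated molecules, rises by 4.8 kcal/mol; both barriers are in electronic energy in the gas phase.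

Solvent comes last, with two continuum models for each of two solvents. In the calculation, the barrier, counted from the separated molecules, moves by 0.5 kcal/mol on the way from the gas phase into a conductor-like polarizable continuum model of acetonitrile, at B3LYP-D3(BJ)/def2-SVP, in electronic energy: the two values count as about the same. The second model of that solvent comes next: the barrier, counted from the separated molecules, moves by 0.6 kcal/mol on the way from the gas phase into the SMD (solvation model based on density) continuum model of acetonitrile, at B3LYP-D3(BJ)/def2-SVP, in electronic energy: the two values count as about the same. Switching solvent, the barrier, counted from the separated molecules, moves by 0.3 kcal/mol on the way from the gas phase into a conductor-like polarizable continuum model of toluene, at B3LYP-D3(BJ)/def2-SVP, in electronic energy: the two values count as about the same. And with its second model, the barrier, counted from the separated molecules, moves by 0.9 kcal/mol on the way from the gas phase into the SMD (solvation model based on density) continuum model of toluene, at B3LYP-D3(BJ)/def2-SVP, in electronic energy: the two values count as about the same.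

Now the far end of the path, the bridged product. The calculation assigns the step a reaction energy that comes to 13.2 kcal/mol in electronic energy between the minima at the two ends of the path at B3LYP-D3(BJ)/def2-SVP in the gas phase. The step also has a reaction energy that comes to 6.1 kcal/mol in electronic energy between the minima at the two ends of the path at ωB97M-V/def2-TZVP//B3LYP-D3(BJ)/def2-SVP in the gas phase.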